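Which bonds have to be made and broken in `[CH:2]#[N+:5][O-:3].CC(C)(C)[C:8](c1ncco1)=[S:9]>>CC(C)(C)[C@:8]1(c2ncco2)[O:3][N:5]=[CH:2][S:9]1`?

As drawn, from left to right, this step is a 1,3-dipolar cycloaddition of a nitrile oxide to a thiocarbonyl group.

Two bonds have to be made: C2-S9 and O3-C8. No pair of atoms bonded on the left comes apart on the right. C2-N5 is a triple bond on the left and a double bond on the right, and S9-C8 drops to a single bond.

Two molecules stand on the left. One is a nitrile oxide with a single hydrogen on C2. Its C2 is triple-bonded to N5, which carries a formal positive charge, and O3 on N5 carries a formal negative charge. The other is a thiocarbonyl compound: C8 is double-bonded to S9 and carries a tert-butyl group and an oxazole ring, attached through the ring carbon that lies between the ring nitrogen and the ring oxygen.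

One molecule stands on the right, a five-membered ring running C8, O3, N5, C2, S9 and back to C8. Neither N5 nor O3 bears a formal charge there. C8 has four different substituents on this side, O3, S9, the tert-butyl group and the oxazole ring, and the product is drawn as one of its two mirror forms, with C8 as a stereocentre.

All energies are electronic energies in the gas phase; a reaction energy is the difference between the separate, relaxed molecules of the two sides; one set of geometries, optimised at B3LYP-D3(BJ)/def2-SVP, serves both levels.

For this step the calculation gives a reaction energy of -37.7 kcal/mol at B3LYP-D3(BJ)/def2-SVP and of -45.6 kcal/mol at ωB97M-V/def2-TZVP: the reaction energy shifts by -7.9 kcal/mol.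

Among the 71 steps counted for this class, the shift has its median at -7.5 kcal/mol; -9.4 kcal/mol to -6.5 kcal/mol holds eight of ten; this step, one of those counted, lies inside that span.

For a further step of this class, the reaction energy at ωB97M-V/def2-TZVP is estimated as the one at B3LYP-D3(BJ)/def2-SVP less 7.5 kcal/mol, usually to within 1.9 kcal/mol (how far the span above reaches from its median); such a margin covers the move from one level to the other and says nothing of the error left at the second.

On this step: -37.7 kcal/mol less 7.5 kcal/mol gives -45.2 kcal/mol, against -45.6 kcal/mol at ωB97M-V/def2-TZVP; 0.4 kcal/mol apart, inside the margin.

How often such an estimate holds was counted on some computed cases of the class; for further cases it may hold less often.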